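Two bonds have to be made in `O=C1CC[N+:4](=[CH2:5])[N-:3]1.CCC(=O)/[CH:1]=[CH:7]\C>>CCC(=O)[C@@H:1]1[N:3]2C(=O)CC[N:4]2[CH2:5][C@@H:7]1C`: C5-C7 and N3-C1. No bond is broken outright: C5-N4 drops to a single bond, and C7-C1 drops to a single bond. One partner is a five-membered ring built from N3, N4, two methylene carbons and a carbonyl carbon. N4 carries the formal positive charge and is double-bonded to the methylene carbon C5, which stands outside the ring. N3 carries the formal negative charge and is bonded to the carbonyl carbon of the ring. The other partner is an open-chain alkene, with C1 and C7 as its doubly bonded carbons. C1 bears the propanoyl group and C7 bears a methyl group. The labels fix which ends meet: C5 joins C7, the carbon with the methyl group, and N3 joins C1, the carbon with the propanoyl group. The new ring runs through C1, N3, N4, C5 and C7. The product holds two five-membered rings that share a nitrogen-nitrogen bond, and its two ring carbons with substituents, C1 and C7, are stereocentres. As drawn, from left to right, this step is a 1,3-dipolar cycloaddition of an azomethine imine to an alkene.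

The path can now be traced from the complex of the two partners. What follows is electronic energy at B3LYP-D3(BJ)/def2-SVP in the gas phase, with each barrier counted from the complex of the two partners, wherever nothing else is named. Charges are IAO charges and bond orders are Wiberg bond orders in the IAO basis. The atoms to look at are C5, C7, N3 and C1: once 2% of the stretch of the path in which the bonds change lies behind, the electronic energy at B3LYP-D3(BJ)/def2-SVP in the gas phase has come to 4.0 kcal/mol above the complex of the two partners; C5-C7 measures 2.61 Å (bond order 0.08), N3-C1 measures 2.72 Å (0.05).

Where on this path does the transition state lie? The transition state comes at 32% of the stretch of the path in which the bonds change. The calculation assigns this saddle point an 11.9 kcal/mol barrier in electronic energy above the complex of the two partners at B3LYP-D3(BJ)/def2-SVP in the gas phase. Beside it stands a 16.3 kcal/mol barrier in electronic energy above the complex of the two partners at ωB97M-V/def2-TZVP//B3LYP-D3(BJ)/def2-SVP in the gas phase. The transition state has the endo shape, with the propanoyl group, the reference group, pointing to the side of the dipole's middle atom. It is also s-cis: the oxygen of that non-reacting carbonyl group stands on the same side of its bond to C1 as the double bond C7-C1.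

How far have the two new bonds come at this saddle point? At the transition state the two forming bonds stand, on average, at 36% of their change in bond order; under 40% counts as early and over 60% as late, so it is early; the per cent of the stretch measures something else, the place on the way. Which of the two has come further there? At the transition state, C5-C7 is further along than N3-C1. And do the two bonds change together or one after the other? Along the path C5-C7 changes before N3-C1. In terms of position, C5-C7 is half changed at 32% of the stretch of the path in which the bonds change, and N3-C1 is half changed at 62% of that stretch. The path has a single stage.

Now C1 and N3 are the atoms to look at: once 74% of the stretch of the path in which the bonds change lies behind, the electronic energy at B3LYP-D3(BJ)/def2-SVP in the gas phase has come to 0.4 kcal/mol above the complex of the two partners; C5-C7 measures 1.59 Å (bond order 0.92), N3-C1 measures 1.87 Å (0.66). At 74% of that stretch the path is not yet at its end: the energy there lies 28.0 kcal/mol above the minimum at the product end of the path. For the step as a whole, the calculation gives a -27.6 kcal/mol reaction energy in electronic energy between the minima at the two ends of the path at B3LYP-D3(BJ)/def2-SVP in the gas phase.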